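Keep this step in front of you for the whole hour: `C[S@@:2]([CH2:6][C:8](C(=O)C(F)(F)F)=[CH2:4])=[O:3]>>C[S:2][O:3][CH2:4][C:8](C(=O)C(F)(F)F)=[CH2:6]`.

What catches the eye? The forecaster reasoned that the trifluoroacetyl group on C8 should be strongly electron withdrawing. It reasoned that this group would leave C4 an electron-poor alkene end. The forecaster expected that to lower the cost of O3 closing on C4. It also expected some charge to pass from O3 into the carbonyl-bearing part of the molecule, and that should make the step somewhat easier.

What should pull the other way? The forecaster assumed that the group would be conjugated with the alkene on both sides, so it should do little to the energy balance. The forecaster thought that a sulfur-oxygen double bond would be preferred over a sulfur-oxygen single bond, so the product should lie above the sulfoxide. The forecaster judged that this cost would push the transition state toward the product side. The forecaster concluded on one value for the barrier by setting that cost against the help expected at C4.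

And the geometry? The forecaster pictured the C6-S2 bond as long and soft, and it expected that bond to be strongly stretched at the transition state. It expected C4-O3 to be still long there, somewhere between bonded and nonbonded. The forecaster reasoned that both bonds would be changed to comparable extents, and it judged that the energetic push would be small. The forecaster concluded that the transition state should be central.

Now read the drawing with me. On the left, C8 carries the trifluoroacetyl group, a double bond to C4 and a single bond to C6. C6 is joined to S2, which bears a methyl group and O3. On the right, O3 stands between S2 and C4, and the double bond lies between C8 and C6. So C6-S2 breaks and C4-O3 forms. C4-C8 drops to a single bond, C8-C6 rises to a double bond, and S2-O3 drops to a single bond.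

As drawn, from left to right, this step is a [2,3]-sigmatropic rearrangement of an allylic sulfoxide or selenoxide (the Mislow-Evans type).

Along the path the bonds change in one stage.

How high is the climb, then? Before you answer, fix the convention: unless something else is named, an energy here is an enthalpy at ωB97M-V/def2-TZVP on geometries from B3LYP-D3(BJ)/def2-SVP in the gas phase, and a barrier is counted from the reactant at its lowest located minimum. Across the two sides of the drawing, the calculation finds a reaction energy in enthalpy between the separate, relaxed molecules of the two sides at ωB97M-V/def2-TZVP//B3LYP-D3(BJ)/def2-SVP in the gas phase that comes to 0.6 kcal/mol. For the climb itself, the computed result is an 18.9 kcal/mol barrier in enthalpy above the reactant at its lowest located minimum at ωB97M-V/def2-TZVP//B3LYP-D3(BJ)/def2-SVP in the gas phase. The blind forecast of 22.0 kcal/mol for the barrier in enthalpy above the reactant at its lowest located minimum at ωB97M-V/def2-TZVP//B3LYP-D3(BJ)/def2-SVP in the gas phase lies 3.1 kcal/mol over the calculated value.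

Now go to the saddle point. What happens to the bond to sulfur? The path opens with C6-S2 measuring 1.87 Å at the reactant end of the path, and the saddle point shows C6-S2 measuring 2.27 Å at the transition state. The forecast of 2.40 Å for C6-S2 is 0.13 Å longer than the calculated value and counts as a hit.

And the new bond to oxygen? The optimised saddle point has C4-O3 measuring 1.91 Å, on the way to C4-O3 measuring 1.43 Å at the product end of the path. The blind forecast of 2.05 Å for C4-O3 at the transition state is 0.14 Å longer than the calculated value and counts as a hit.

Next come charges and bond orders, and here the bond orders are of Wiberg's kind, in the IAO basis and the charges are IAO charges, at B3LYP-D3(BJ)/def2-SVP. Look at the sulfur and its oxygen. The path opens with S2 with a charge of 1.05 e at the reactant end of the path, and the saddle point carries S2 with a charge of 0.74 e at the transition state. For the oxygen you start from O3 with a charge of -0.87 e at the reactant end of the path and arrive at O3 with a charge of -0.66 e at the transition state.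

What about the bonds that the drawing shifts around the allyl carbons and the sulfur? The saddle point carries a bond order of 1.12 for S2-O3, along with a bond order of 1.32 for C8-C6 and a bond order of 1.35 for C4-C8. Beside these stand a bond order of 0.47 for C4-O3 and a bond order of 0.50 for C6-S2.

How far has each of those two come? C4-O3 stands at 48% of its change in bond order, and C6-S2 stands at 39% of its change in bond order. On average the two forming and breaking bonds stand at 44% of their change in bond order.

So where does the saddle point stand between the two ends? The blind forecast that the transition state would be central holds: the saddle point is central.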